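`c1ccc(O[C@H:9]2[CH:5]=[CH:8][S:4]2)cc1`

S4-C9 is the bond that has to be broken in `c1ccc(O[C@H:9]2[CH:5]=[CH:8][S:4]2)cc1>>c1ccc(O/[CH:9]=[CH:5]/[CH:8]=[S:4])cc1`, and what has to be made are second bonds on links already present, S4-C8 and C5-C9. The step drawn here, read from left to right, is a four-electron ring opening of a 2H-thiete. The reactant `[CH:8]1=[CH:5][C@H:9](Oc2ccccc2)[S:4]1` is a neutral molecule built on a four-membered ring of S4, C8, C5 and C9, with a phenoxy group attached to that ring. S4 is the one heteroatom of the ring and is joined by single bonds to C8 and C9. C8 and C5 share the double bond of the ring, and each of them carries one hydrogen. C9 is the saturated carbon of the ring: it bears one hydrogen and the oxygen of the phenoxy group, and it is a stereocentre, drawn with one defined configuration. With S4-C9 broken, the ring is open and C8-C5 drops to a single bond. The product `[S:4]=[CH:8]/[CH:5]=[CH:9]/Oc1ccccc1` is an open chain of S4, C8, C5 and C9, with S4 as a terminal sulfur bonded to C8 alone. S4-C8 rises to a double bond, and C8, with its one hydrogen, is now a thioaldehyde carbon. C5-C9 rises to a double bond, and C9, bearing hydrogen and oxygen, is now the oxygen-bearing carbon of an enol ether. This new carbon-carbon double bond is drawn E, with the phenoxy group and C8 on opposite sides. B3LYP-D3(BJ)/def2-SVP for energies, geometries and harmonic frequencies alike, an ideal gas at 298.15 K and 1 atm; in this class one molecule passes through the saddle point, and barriers count from the reactant at its lowest located minimum. From electronic to Gibbs free energy a barrier adds three changes: zero-point energy, thermal enthalpy, and entropy times minus the temperature. The electronic barrier of this step, 7.8 kcal/mol, becomes 7.4 kcal/mol in free energy: the correction amounts to -0.4 kcal/mol. 106 steps counted for the class: a median correction of -1.2 kcal/mol, four in five between -1.9 kcal/mol and -0.5 kcal/mol; this step's correction lies over that range. Expect a further step's barrier in free energy to be its electronic barrier less 1.2 kcal/mol, with a margin of 0.7 kcal/mol, as in at least four of five counted steps of the class. The rule's answer for this step is 6.6 kcal/mol, the calculated barrier 7.4 kcal/mol; they part by 0.8 kcal/mol: outside the margin.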